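How high is the barrier of the step drawn below, and how much of its new bond stands at the top?

The reaction reads `C[C:9]#[N+:8][CH-:3]/[C:7](C)=[N:1]/c1ccc(C#N)cc1>>C[c:9]1[n:8][cH:3][c:7](C)[n:1]1-c1ccc(C#N)cc1`.

The step drawn here, read from left to right, is a ring closure of a C-imidoyl nitrile ylide to an imidazole.

What has to happen between these two structures? The open form is a chain of five atoms: C9, N8, C3, C7, N1. C9 bears a methyl group and is drawn triple-bonded to N8, which carries a formal positive charge. C3 holds one hydrogen and a formal negative charge. C7 bears the second methyl group and is drawn double-bonded to N1, and N1 bears an aryl ring with a cyano group opposite the point of attachment.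

Which bonds change? C9 and N1 are the two ends of the chain, so C9-N1 is the bond that forms. The product holds a five-membered ring. With the bonds of that ring drawn localised, C3-C7 rises to a double bond and C7-N1 drops to a single bond. C9-N8, drawn triple in the open form, ends as a ring bond.

How far apart are the two ends at the saddle point? The optimised structure has C9-N1 measuring 2.62 Å at the transition state, and the closed ring has C9-N1 measuring 1.39 Å at the product end of the path.

How much of the new bond exists there, and what has become of the chain? The charges are IAO charges and the bond orders are of Wiberg's kind, in the IAO basis, at B3LYP-D3(BJ)/def2-SVP. The new link stands as C9-N1 with a bond order of 0.15 at the transition state, and C9-N1 has made 7% of its change in bond order. The bonds of the chain show C3-C7 with a bond order of 1.22, C9-N8 with a bond order of 2.18 and C7-N1 with a bond order of 1.60.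

Does charge shift at the two ends on the way up? The calculation has 0.08 e on C9 at the reactant end of the path and 0.14 e on C9 at the transition state. At the other end it has -0.33 e on N1 at the reactant end of the path and -0.34 e on N1 at the transition state.

Where on the path does this point lie? This is an early transition state.

What remains is the energy of the climb and the place where the step ends. Barriers are counted from the minimum at the reactant end of the path; unless something else is named they are given in free energy (low modes after Grimme, 1 atm), in the gas phase, at ωB97M-V/def2-TZVP//B3LYP-D3(BJ)/def2-SVP. The climb comes out as a barrier of 1.4 kcal/mol in free energy (low modes after Grimme, 1 atm) above the minimum at the reactant end of the path at ωB97M-V/def2-TZVP//B3LYP-D3(BJ)/def2-SVP in the gas phase. The step closes with a reaction energy of -57.0 kcal/mol in free energy (low modes after Grimme, 1 atm) between the minima at the two ends of the path at ωB97M-V/def2-TZVP//B3LYP-D3(BJ)/def2-SVP in the gas phase.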